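`COC(=O)[c:4]1[n:2][n:5][cH:7][n:9][n:11]1.C1CC1[C:1]#[CH:6]`

How high is the barrier of this step, and from where should I count it?

Start with the drawing. The six-membered ring holds four nitrogen atoms and two carbon atoms. C4 carries the ester group and C7 carries a hydrogen. On the alkyne, C1 carries the cyclopropyl ring and C6 carries a hydrogen. The whole reaction as drawn is `COC(=O)[c:4]1[n:2][n:5][cH:7][n:9][n:11]1.C1CC1[C:1]#[CH:6]>>COC(=O)[C@:4]12[N:2]=[N:5][C@H:7]([N:9]=[N:11]1)[C:1](C1CC1)=[CH:6]2`.

The step drawn here, read from left to right, is a Diels-Alder reaction of an azine with an alkyne.

Two bonds form, C4-C6 and C7-C1. In the drawn product, N2-N5 and N11-N9 rise to double bonds, while C4-N2, C4-N11, N5-C7 and N9-C7 drop to single bonds.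

What might one foresee from these structures alone? The forecaster thought that the single ester group would activate the ring only moderately. It argued that the alkyne should be a sluggish partner, because its linear triple bond would have to bend. For the overall energy, the forecaster reasoned that two strong sigma bonds would outweigh the loss of an alkyne pi bond and of the ring's weak delocalization. It thought that the bicyclic skeleton with its two azo units would eat into that gain, yet a clearly exothermic step should remain.

Now for the numbers, and your question matters here, since one saddle point can carry several correct values. We take them one setting at a time. As the convention for what comes next, unless the sentence names something else, read every energy as electronic energy at ωB97M-V/def2-TZVP on geometries from B3LYP-D3(BJ)/def2-SVP in the gas phase and every barrier as measured from the separated molecules.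

The calculation finds a barrier of 13.4 kcal/mol at ωB97M-V/def2-TZVP//B3LYP-D3(BJ)/def2-SVP in the gas phase, in electronic energy, above the separated molecules. On the height of this climb, the blind forecast of 23.0 kcal/mol for the barrier in electronic energy above the separated molecules at ωB97M-V/def2-TZVP//B3LYP-D3(BJ)/def2-SVP in the gas phase turned out 9.6 kcal/mol too high.

Now move the starting point: the same saddle point shows a barrier of 19.4 kcal/mol at ωB97M-V/def2-TZVP//B3LYP-D3(BJ)/def2-SVP in the gas phase, in electronic energy, above the complex of the two partners. The method that built the geometries offers the same comparison of the two zeros.

Counted from the complex of the two partners the barrier in electronic energy at B3LYP-D3(BJ)/def2-SVP in the gas phase is 8.2 kcal/mol higher than counted from the separated molecules. Keep basis-set superposition in mind: with a double-zeta basis, partners that sit close use each other's basis functions, so the complex and the saddle point both come out a few kcal/mol too low relative to the separated molecules.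

Next, keep the structures and change only the method.

Keeping the structures of the saddle point and of the minima on both sides as B3LYP-D3(BJ)/def2-SVP gave them, the barrier in electronic energy above the separated molecules in the gas phase is 9.2 kcal/mol at B3LYP-D3(BJ)/def2-SVP, 16.5 kcal/mol at B3LYP/6-31G(d), 10.6 kcal/mol at M06-2X/6-31G(d) and 13.4 kcal/mol at ωB97M-V/def2-TZVP. Taken one at a time, from B3LYP-D3(BJ)/def2-SVP to B3LYP/6-31G(d)//B3LYP-D3(BJ)/def2-SVP the barrier, counted from the separated molecules, rises by 7.3 kcal/mol; both barriers are in electronic energy in the gas phase. In the same way, from B3LYP-D3(BJ)/def2-SVP to M06-2X/6-31G(d)//B3LYP-D3(BJ)/def2-SVP the barrier, counted from the separated molecules, rises by 1.4 kcal/mol; both barriers are in electronic energy in the gas phase.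

Where does the step lead?

The path ends with a -38.7 kcal/mol reaction energy at ωB97M-V/def2-TZVP//B3LYP-D3(BJ)/def2-SVP in the gas phase, in electronic energy, between the minima at the two ends of the path. The method of the geometries has a -36.5 kcal/mol reaction energy at B3LYP-D3(BJ)/def2-SVP in the gas phase, in electronic energy, between the minima at the two ends of the path. The calculation adds a -44.9 kcal/mol reaction energy at ωB97M-V/def2-TZVP//B3LYP-D3(BJ)/def2-SVP in the gas phase, in electronic energy, between the separate, relaxed molecules of the two sides. The blind forecast of -28.0 kcal/mol for the reaction energy in electronic energy between the separate, relaxed molecules of the two sides at ωB97M-V/def2-TZVP//B3LYP-D3(BJ)/def2-SVP in the gas phase turned out 16.9 kcal/mol too high.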